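`C[CH:3]=[C:6]=O.C1COC(C[CH:8]=[O:1])O1>>C[C@@H:3]1[C:6](=O)[O:1][C@@H:8]1CC1OCCO1`

`O=[C:6]=[CH:3]F.C1COC(C[CH:8]=[O:1])O1>>O=[C:6]1[C@@H:3](F)[C@@H:8](CC2OCCO2)[O:1]1`

The two reactions shown share their class: either one, taken from left to right as drawn, is a [2+2] cycloaddition of a ketene with a carbonyl compound to a beta-lactone.

Both reactions share one partner on the left-hand side, the aldehyde `[O:1]=[CH:8]CC1OCCO1`, in which the carbonyl carbon C8 is double-bonded to O1 and joined through a methylene group to a five-membered ring with two oxygen atoms. The other partner is a ketene, `C[CH:3]=[C:6]=O` in the methyl member and `O=[C:6]=[CH:3]F` in the fluoro member, in which C3 is double-bonded to C6 and C6 carries the ketene oxygen. The right-hand side of each reaction holds one molecule, `C[C@@H:3]1[C:6](=O)[O:1][C@@H:8]1CC1OCCO1` in the methyl member and `O=[C:6]1[O:1][C@H:8](CC2OCCO2)[C@@H:3]1F` in the fluoro member. Two bonds form: C3-C8 and C6-O1. C3-C6 drops to a single bond, and C8-O1 drops to a single bond. The atoms C3, C6, O1 and C8 make up a four-membered ring. The one group changed is the substituent on C3: a methyl group in the methyl member, a fluorine atom in the fluoro member. On both sides it stands directly on C3, an atom whose bonds change. On the left-hand side that atom is bonded to C6; on the right-hand side it is a ring carbon bonded to C6 and C8.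

Right-hand side less left-hand side, taken between the separate, relaxed molecules of the two sides: that is either member's reaction energy; the four numbers rest on the structures optimised in the gas phase; the four reaction energies are electronic energies, computed at B3LYP-D3(BJ)/def2-SVP; two reaction energies within 1.0 kcal/mol of each other are too close to call; otherwise the more negative one is named as the lower.

The reaction energies in the gas phase are -35.6 kcal/mol (the methyl member) and -46.0 kcal/mol (the fluoro member): a difference of 10.4 kcal/mol, and the fluoro member lies lower.

In a conductor-like polarizable continuum model of acetonitrile the methyl member shows a reaction energy of -35.5 kcal/mol, the fluoro member one of -45.4 kcal/mol: the fluoro member is lower in reaction energy by 9.9 kcal/mol.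

The fluoro member's reaction energy less the methyl member's equals the energy of an exchange on paper, in which the fluoro member's reaction runs forwards and the methyl member's backwards.

As the medium changes, the methyl member's reaction energy shifts by +0.1 kcal/mol, the fluoro member's by +0.6 kcal/mol: the difference goes from -10.4 kcal/mol to -9.9 kcal/mol, a change of 0.5 kcal/mol.

For 461 pairs from 357 reactions of the class, one reaction energy shifts by 0.5 kcal/mol and a pair's difference by 0.3 kcal/mol (median sizes); in eight pairs out of ten the difference changes by 0.8 kcal/mol at most; a lower member can be named in the gas phase in 393 pairs: in the conductor-like model of acetonitrile the same member is lower in 383, the other in none, and the call is too close in 10; this pair was itself counted.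

On a further pair from this class, estimate the difference in the conductor-like model of acetonitrile by the one in the gas phase; eight times out of ten the two lie within 0.8 kcal/mol; the ranking is kept in 383 of 393 ranked pairs; one reaction energy alone shifts by 0.5 kcal/mol in the median, more than the 0.3 kcal/mol of a difference but short of double; the 0.8 kcal/mol reflects how the differences scatter, not how accurate the continuum model is.

Carried over unchanged, this pair's difference would be off by 0.5 kcal/mol, within the 0.8 kcal/mol allowed; in the gas phase as in the conductor-like model of acetonitrile, the lower reaction energy belongs to the fluoro member.

How often such an estimate holds was counted on some computed cases of the class; for further cases it may hold less often.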